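How far along its path does the saddle point of this step lie, and where does that stand among steps of its kind?

Good question, and the place to begin is the drawing, with a patient look at what each reacting atom carries. The step as drawn is `COC(=O)C[C@@:7]1(c2ccccc2)[CH2:1][C:3](=O)[O:5]1>>COC(=O)C[C:7](c1ccccc1)=[O:5].O=[C:3]=[CH2:1]`.

Take the left-hand side on its own, `COC(=O)C[C@@:7]1(c2ccccc2)[CH2:1][C:3](=O)[O:5]1`. This molecule holds a four-membered ring. Walking round that ring we meet C7, C1, C3 and O5, and O5 is joined back to C7. C7 is the substituted corner. It bears a phenyl group directly, and it also bears a methylene group whose other neighbour is the carbon of a methyl ester group. With its four different neighbours, C7 is the stereocentre of the molecule. C1 is a bare methylene, with two hydrogens and no other group. C3 is a carbonyl carbon: it carries an oxygen outside the ring by a double bond, and it stands between C1 and O5. O5 is the ring oxygen, bonded to C7 and C3.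

The step drawn here, read from left to right, is a [2+2] cycloreversion of a beta-lactone to a ketene and a carbonyl compound.

Now read across to the right-hand side, where two molecules stand, `COC(=O)C[C:7](=[O:5])c1ccccc1` and `[CH2:1]=[C:3]=O`. The molecule `COC(=O)C[C:7](=[O:5])c1ccccc1` is a beta-keto ester: C7 keeps its phenyl group and its methylene group with the ester on it, and O5 is now its carbonyl oxygen. The molecule `[CH2:1]=[C:3]=O` is ketene itself, built from C1 with its two hydrogens and from C3 with its carbonyl oxygen.

Follow the ring bonds one at a time. C1-C7 breaks. O5-C3 breaks. These two are opposite edges of the ring. The other two edges stay in place and change in kind: C1-C3 rises to a double bond, and C7-O5 rises to a double bond. The phenyl group and the ester group are carried along on C7, and the drawing shows them unchanged from left to right.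

A bond's progress is the share made of its change in Wiberg bond order from end to end of the path; the energies, electronic, in the gas phase, at B3LYP-D3(BJ)/def2-SVP, count from the minimum at the reactant end of the path. The step has a barrier of 48.3 kcal/mol and a reaction energy of +19.3 kcal/mol. The saddle point in numbers: C1-C7 2.37 Å (bond order 0.31) and O5-C3 1.66 Å (bond order 0.55). On the mean the two breaking bonds have come 57% of their way at the saddle point; the 143 steps of its class computed alike show a median of 62%, eight of ten between 55% and 68%: this step lies inside that span. Halved at the median of their reaction energies, +25.4 kcal/mol, these steps show a median of 57% at the saddle points of the less uphill half and of 65% in the other half: in this class the bonds have come less far at the saddle points of the less uphill steps; this step is of the less uphill half. Its class beside two others computed alike, in the order of their median reaction energies; each gives that median and the median of how far the bonds have come at the saddle points: a 1,3-dipolar cycloaddition of a nitrile imine to an alkyne, 149 steps: -107.9 kcal/mol, 15%; a [2+2] cycloaddition of two ketenes to a 4-alkylidene beta-lactone (the diketene type), 251 steps: -30.8 kcal/mol, 33%; this step's class, 143 steps: +25.4 kcal/mol, 62%. Within 7 points of the median of this step's class: there lie eight of ten or more of its steps, and so much a next step of the class has to allow for; less far the less uphill that next step is.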